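`CO[C:4]1=[CH:7][C@@H:11]2[C:3](=O)[O:10][C@H:2]1[C:5](C)=[C:9]2OC`

Methoxy groups sit on C4 and C9 and a methyl group on C5, each of these carbons bonded to a bridgehead, in the step `CO[C:4]1=[CH:7][C@@H:11]2[C:3](=O)[O:10][C@H:2]1[C:5](C)=[C:9]2OC>>CO[c:4]1[cH:7][cH:11][c:9](OC)[c:5](C)[cH:2]1.O=[C:3]=[O:10]`. As drawn, from left to right, this step is a retro-Diels-Alder loss of carbon dioxide from the bicyclic adduct of a 2-pyrone and an alkyne. The reactant `CO[C:4]1=[CH:7][C@@H:11]2[C:3](=O)[O:10][C@H:2]1[C:5](C)=[C:9]2OC` has two bridgehead carbons, C2 and C11. Three bridges of two atoms join them: C4 and C7 linked by a double bond, C5 and C9 linked by a double bond, and a lactone made of O10 and the carbonyl carbon C3, with O10 on C2 and C3 on C11. Two bonds break, C11-C3 and C2-O10. The lactone bridge leaves as carbon dioxide, `O=[C:3]=[O:10]`, and O10-C3 rises to a double bond. The six carbons C2, C4, C7, C11, C9 and C5 now form the benzene ring of `CO[c:4]1[cH:7][cH:11][c:9](OC)[c:5](C)[cH:2]1`, in which C2 and C11 are ring carbons bearing one hydrogen each. Geometries from B3LYP-D3(BJ)/def2-SVP; on them electronic energies in the gas phase, barriers from the reactant at its lowest located minimum. At B3LYP/def2-SVP this step's barrier is 13.2 kcal/mol, at B3LYP-D3(BJ)/def2-SVP 12.6 kcal/mol: a move by -0.6 kcal/mol. Its class, 357 steps computed alike, has a median of -0.4 kcal/mol for that change, with eight of ten from -0.7 kcal/mol to -0.1 kcal/mol: this step lies inside that span. The barrier at B3LYP/def2-SVP with the class's median added came within 0.3 kcal/mol of the barrier at B3LYP-D3(BJ)/def2-SVP in eight of ten or more of these steps: allow for as much on a next step of the class. Taken as it is, this step's barrier at B3LYP/def2-SVP misses the one at B3LYP-D3(BJ)/def2-SVP by 0.6 kcal/mol; the class's median added gives a sum of 12.8 kcal/mol, 0.2 kcal/mol away: within the allowance. This step is itself among the 357 steps counted.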